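`C[Si](C)(C)[C:1]#[N+:4][O-:3].C[C:2]#[CH:9]>>C[Si](C)(C)[c:1]1[n:4][o:3][c:2](C)[cH:9]1`

`Fc1ccc([C:1]#[N+:4][O-:3])cc1.C[C:2]#[CH:9]>>C[c:2]1[o:3][n:4][c:1](-c2ccc(F)cc2)[cH:9]1`

The two reactions shown share their class: either one, taken from left to right as drawn, is a 1,3-dipolar cycloaddition of a nitrile oxide to an alkyne.

The single change between the two reactions is the group on C1: a trimethylsilyl group, bound through silicon, in the trimethylsilyl member, and a 4-fluorophenyl group, bound through a ring carbon, in the 4-fluorophenyl member. On the left-hand side of each reaction stand two molecules: the nitrile oxide, with the chain C1, N4, O3, and propyne, whose triple bond joins C2, bearing the methyl group, to C9, bearing hydrogen. On the right-hand side stands one molecule, a five-membered ring running C1, N4, O3, C2, C9 and back to C1. Two bonds are new in both members: C1-C9 forms, and O3-C2 forms. No bond between two labelled atoms is gone outright. C1-N4 and C9-C2, triple on the left-hand side, are double bonds of the ring on the right-hand side when it is written with alternating bonds, and the formal charges on N4 and O3 are gone. The varied group stands directly on C1, an atom whose bonds change: on the left-hand side at the carbon end of the nitrile oxide, on the right-hand side on the ring carbon between N4 and C9. In the 4-fluorophenyl member the fluorine stands on the phenyl ring, para to the carbon bound to C1.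

Neither kind of energy has structures of its own: structures and harmonic frequencies are those of B3LYP-D3(BJ)/def2-SVP; lower means further towards the negative; at 1.0 kcal/mol or less apart, two reaction energies are too close to call; a reaction energy is, for both members, the difference between the separate, relaxed molecules of the two sides, left-hand side subtracted from right-hand side; the level B3LYP-D3(BJ)/def2-SVP and the gas phase are common to the four reaction energies; the conditions behind a free energy are an ideal gas at 1 atm for each molecule, and 298.15 K; where two molecules become one, the free motion of two is traded for vibration in one, and the entropy so lost puts the reaction energy in free energy above the electronic one.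

In electronic energy, -67.5 kcal/mol is computed as the reaction energy of the trimethylsilyl member, -82.0 kcal/mol as that of the 4-fluorophenyl member: the 4-fluorophenyl member is lower in reaction energy by 14.5 kcal/mol.

The trimethylsilyl member's reaction energy in free energy amounts to -53.0 kcal/mol, the 4-fluorophenyl member's to -65.4 kcal/mol; the two differ by 12.4 kcal/mol, with the 4-fluorophenyl member the lower.

The difference, the 4-fluorophenyl member's reaction energy less the trimethylsilyl member's, is what a formal exchange would cost or give: the 4-fluorophenyl member's reaction forwards together with the trimethylsilyl member's backwards.

On going from electronic energy to free energy the reaction energy of the trimethylsilyl member shifts by +14.5 kcal/mol, the one of the 4-fluorophenyl member by +16.6 kcal/mol; the difference was -14.5 kcal/mol and becomes -12.4 kcal/mol: a change of 2.1 kcal/mol.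

From 172 reactions of this class 245 pairs were formed and counted: by size, reaction energies shift by 17.8 kcal/mol in the median and differences change by 0.7 kcal/mol; eight in ten differences change by no more than 1.3 kcal/mol; for the 156 pairs that can be ranked in electronic energy, the ranking in free energy is the same in 143, reversed in none and too close to call in 13; the pairs counted for the class include this pair.

If a pair is a new one of this class, carry the difference in electronic energy over unchanged; eight times out of ten the difference in free energy lies within 1.3 kcal/mol of that; the lower member stays the lower in 143 of 156 pairs that can be ranked; single reaction energies are shifted at least twice as much, 17.8 kcal/mol against 0.7 kcal/mol in the median; whether the harmonic treatment is right in itself, these counts do not say.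

The rule, applied to this pair, misses by 2.1 kcal/mol, outside the 1.3 kcal/mol allowed; the 4-fluorophenyl member stays the lower member, in electronic energy and in free energy.

How often such an estimate holds was counted on some computed cases of the class; for further cases it may hold less often.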